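Which bonds have to be made and which broken in `[CH2:7]=[O+:6][O-:5].CO[C:4]1=[CH:8]CCCC1=O>>CO[C@@:4]12C(=O)CCC[C@@H:8]1[O:5][O:6][CH2:7]2`, going by the labels C7, C4, O5 and C8?

The step drawn here, read from left to right, is a 1,3-dipolar cycloaddition of a carbonyl oxide to an alkene.

Two bonds form, C7-C4 and O5-C8. No bond breaks outright on the way to the product side. C7-O6 drops to a single bond, and C4-C8 drops to a single bond.

What are the two molecules on the left? The carbonyl oxide `[CH2:7]=[O+:6][O-:5]` has a methylene end, C7, doubly bonded to O6, which bears the positive formal charge; O5 is its terminal oxygen and bears the negative formal charge. The alkene `CO[C:4]1=[CH:8]CCCC1=O` is a six-membered ring ketone. C4 carries a methoxy group and is bonded to the ketone carbon, while C8 carries one hydrogen and is bonded to a ring methylene.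

What stands on the right? The product `CO[C@@:4]12C(=O)CCC[C@@H:8]1[O:5][O:6][CH2:7]2` is one bicyclic molecule with no formal charges. Its new five-membered ring runs through C4, C7, O6, O5 and C8, and it shares C4 and C8 with the six-membered ketone ring.

What sits at the reacting carbons now? C4 carries the methoxy group, the ketone carbon, C7 and C8. C8 carries its hydrogen, O5, the ring methylene and C4. Both are drawn as stereocentres.

The comparison is of electronic energies in the gas phase; by reaction energy is meant the difference between the separate, relaxed molecules of the two sides; only the level of the energy changes: the geometries are those of B3LYP-D3(BJ)/def2-SVP.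

From B3LYP/def2-SVP to B3LYP-D3(BJ)/def2-SVP this step's reaction energy goes from -53.5 kcal/mol to -60.2 kcal/mol: a shift of -6.7 kcal/mol.

Over 241 counted steps of this class, shifts run from -6.5 kcal/mol to -4.5 kcal/mol in eight cases of ten, with a median of -5.2 kcal/mol; this step, one of those counted, lies under that span.

Given a further step of the class, the estimate of the reaction energy at B3LYP-D3(BJ)/def2-SVP is the value at B3LYP/def2-SVP less 5.2 kcal/mol; the margin is 1.3 kcal/mol, that span's farthest reach from its median; what the margin covers is the shift's spread among the counted steps, not the error of either level.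

For this step the rule yields -53.5 kcal/mol less 5.2 kcal/mol, that is -58.7 kcal/mol, where B3LYP-D3(BJ)/def2-SVP gives -60.2 kcal/mol; the difference, 1.5 kcal/mol, is outside the margin.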